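Notes on the diazo ketone `O=[C:4]([CH:1]=[N+:2]=[N-:6])[CH2:7]c1ccncc1` and its loss of dinitrogen. C4 carries the carbonyl oxygen and has two carbon neighbours. One is C1, which bears one hydrogen and the diazo group, with N2 bound to C1 and N6 at the end. The other is C7, a methylene carbon joined to a pyridine ring at the ring carbon opposite the ring nitrogen.

Now set the two sides against each other: `O=[C:4]([CH:1]=[N+:2]=[N-:6])[CH2:7]c1ccncc1>>[N:6]#[N:2].O=[C:4]=[CH:1][CH2:7]c1ccncc1`. C7 changes its partner: C7-C4 breaks and C7-C1 forms. C1-N2 breaks too, N2 and N6 leave as dinitrogen with N2-N6 rising to a triple bond, and C4-C1 rises to a double bond, which gives the ketene `O=C=CCc1ccncc1`. All of this happens in the same step, with one saddle point between the diazo ketone and the two products.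

The saddle point and the minima on both sides were optimised at B3LYP-D3(BJ)/def2-SVP in the gas phase. Every other level here is a single point on those structures. What is open? How high is the barrier at the level of the geometry? What does going to ωB97X-D/def2-SVP do to that number, what does ωB97X-D/6-311+G(d,p) do, and what does M06-2X/6-31G(d) do? And how does the reaction energy come out at each of them?

The convention for everything below: energies are given in electronic energy at B3LYP-D3(BJ)/def2-SVP in the gas phase, unless something else is named, and a barrier is counted from the reactant at its lowest located minimum. I take the shifts one level at a time. Start with the level that keeps the basis set of the geometry's level and has another functional. In electronic energy in the gas phase, the change from B3LYP-D3(BJ)/def2-SVP to ωB97X-D/def2-SVP//B3LYP-D3(BJ)/def2-SVP raises the barrier, counted from the reactant at its lowest located minimum, by 1.3 kcal/mol. With that same functional and another basis set, in electronic energy in the gas phase, the change from B3LYP-D3(BJ)/def2-SVP to ωB97X-D/6-311+G(d,p)//B3LYP-D3(BJ)/def2-SVP lowers the barrier, counted from the reactant at its lowest located minimum, by 5.0 kcal/mol. Last, with another functional and another basis set, in electronic energy in the gas phase, the change from B3LYP-D3(BJ)/def2-SVP to M06-2X/6-31G(d)//B3LYP-D3(BJ)/def2-SVP lowers the barrier, counted from the reactant at its lowest located minimum, by 2.9 kcal/mol.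

Now the barriers themselves, in the same order of levels. For this shift of C7 from C4 to C1, the calculation finds a barrier in electronic energy above the reactant at its lowest located minimum at B3LYP-D3(BJ)/def2-SVP in the gas phase that comes to 43.6 kcal/mol. Next on the list stands a barrier in electronic energy above the reactant at its lowest located minimum at ωB97X-D/def2-SVP//B3LYP-D3(BJ)/def2-SVP in the gas phase that comes to 44.9 kcal/mol. Then comes a barrier in electronic energy above the reactant at its lowest located minimum at ωB97X-D/6-311+G(d,p)//B3LYP-D3(BJ)/def2-SVP in the gas phase that comes to 38.6 kcal/mol. The same saddle point also has a barrier in electronic energy above the reactant at its lowest located minimum at M06-2X/6-31G(d)//B3LYP-D3(BJ)/def2-SVP in the gas phase that comes to 40.7 kcal/mol.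

Now the two ends of the step, the ketene plus dinitrogen against the diazo ketone. The computed value to start from is a -21.4 kcal/mol reaction energy in electronic energy between the separate, relaxed molecules of the two sides at B3LYP-D3(BJ)/def2-SVP in the gas phase. Beside it stands a -24.2 kcal/mol reaction energy in electronic energy between the separate, relaxed molecules of the two sides at ωB97X-D/def2-SVP//B3LYP-D3(BJ)/def2-SVP in the gas phase. Then comes a -29.4 kcal/mol reaction energy in electronic energy between the separate, relaxed molecules of the two sides at ωB97X-D/6-311+G(d,p)//B3LYP-D3(BJ)/def2-SVP in the gas phase. The list closes with a -27.9 kcal/mol reaction energy in electronic energy between the separate, relaxed molecules of the two sides at M06-2X/6-31G(d)//B3LYP-D3(BJ)/def2-SVP in the gas phase.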